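The forecaster thought straight away of the alkyne in `CC[N+:5](=[CH2:1])[O-:6].CC(C)[C:7]#[C:4]C>>CC[N:5]1[CH2:1][C:4](C)=[C:7](C(C)C)[O:6]1`, which would bring no activation of its own.

The step drawn here, read from left to right, is a 1,3-dipolar cycloaddition of a nitrone to an alkyne. Partner A is `[CH2:1]=[N+:5]([O-:6])CC`, which bears C1, N5 and O6, and partner B is `C[C:4]#[C:7]C(C)C`, which bears C4 and C7.

What has to change can be read off the drawing. C1-C4 and O6-C7 form, so a ring of five atoms closes through C1, C4, C7, O6 and N5. C1-N5 drops to a single bond, and C4-C7 goes from the triple bond of partner B to the double bond of the ring. C4 carries a methyl group, C7 an isopropyl group and N5 an ethyl group, while C1 is a bare methylene end.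

How high should the climb be? The forecaster reasoned that a partner B with only alkyl groups would offer no conjugative activation. It also expected the entropy lost between the encounter complex and the organised cyclic transition state to add to the barrier.

How long should the forming bonds be at the saddle point? The forecaster reasoned that the filled orbital of partner A would reach the empty orbital of partner B. It mistakenly expected the filled orbital to be largest at C1, though in a nitrone it is largest at the oxygen, and it expected the empty one to be polarised toward C4. The forecaster concluded that C1-C4 would lead. It expected the isopropyl group on C7 and, on the same mistaken premise, a weaker oxygen interaction to hold O6-C7 back, leaving that bond the longer of the two.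

What should the transition state look like as a whole? The forecaster reasoned that a strongly exergonic ring formation would leave the forming bonds short of the product. The forecaster judged that the geometry overall would be central.

Now to the calculation. In the computed reaction, the path runs in one stage. The optimised saddle point has a C1-C4 distance of 2.15 Å at the transition state. The forecast of 2.20 Å for C1-C4 came out 0.05 Å too long, which counts as a hit.

At the bond between oxygen and carbon, the same structure shows an O6-C7 distance of 2.17 Å. The forecast of 2.35 Å for O6-C7 came out 0.18 Å too long. The product, in turn, holds a C1-C4 distance of 1.51 Å at the product end of the path and an O6-C7 distance of 1.38 Å.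

Next comes the state of the bonds themselves. By bond order is meant the Wiberg bond order in the IAO basis, by charge the IAO charge, at B3LYP-D3(BJ)/def2-SVP. The two new bonds stand at a bond order of 0.36 for C1-C4 at the transition state and a bond order of 0.29 for O6-C7. The bonds of the partners stand at a bond order of 1.39 for C1-N5, a bond order of 2.42 for C4-C7 and a bond order of 1.22 for N5-O6. Measured along the path, C1-C4 has covered 36% of the way to its product bond order, and O6-C7 has covered 28% of the way to its product bond order. On average the two forming bonds stand at 32% of their change in bond order, with a synchronicity of 0.88 at the transition state. As for the overall shape, the blind forecast that the transition state would be central does not hold: the saddle point is early.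

What remains is the energy of the step. The level is ωB97M-V/def2-TZVP//B3LYP-D3(BJ)/def2-SVP in the gas phase, the energies are given in free energy (low modes after Grimme, 1 atm) and a barrier is counted from the complex of the two partners, unless something else is named.

What does it cost to bring the two partners into their saddle-point shapes? The electronic distortion energy of partner A at B3LYP-D3(BJ)/def2-SVP in the gas phase, 12.5 kcal/mol, and that of partner B, 12.0 kcal/mol, are about the same. Against that cost stands an electronic interaction energy of -14.6 kcal/mol between the two distorted partners at the transition state at B3LYP-D3(BJ)/def2-SVP in the gas phase.

Where does the step end? The two ends of the path are separated by a reaction energy of -35.8 kcal/mol between the minima at the two ends of the path, in free energy (low modes after Grimme, 1 atm) at ωB97M-V/def2-TZVP//B3LYP-D3(BJ)/def2-SVP in the gas phase.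

And the climb itself? With the saddle point and the minima on both sides kept as optimised at B3LYP-D3(BJ)/def2-SVP, the barrier in free energy (low modes after Grimme, 1 atm) above the complex of the two partners in the gas phase comes to 19.4 kcal/mol at B3LYP-D3(BJ)/def2-SVP, 22.7 kcal/mol at M06-2X/6-311+G(d,p), 23.7 kcal/mol at M06-2X/def2-TZVP, 19.9 kcal/mol at PBE0-D3(BJ)/def2-TZVP and 22.6 kcal/mol at ωB97M-V/def2-TZVP. The blind forecast of 27.0 kcal/mol for the barrier in free energy (low modes after Grimme, 1 atm) above the complex of the two partners at ωB97M-V/def2-TZVP//B3LYP-D3(BJ)/def2-SVP in the gas phase came out 4.4 kcal/mol too high.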